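Notes to self on a two-way ring closure. Start with what is drawn. The dipole is `O=C1CC[N+:4](=[CH2:9])[N-:2]1`, a five-membered ring holding two adjacent nitrogens. N4 carries the formal plus charge and a double bond out of the ring to the methylene C9. N2 carries the formal minus charge and sits next to the ring carbonyl carbon, so an acyl group stands right on one reacting atom. The two ring carbons between the carbonyl and N4 are plain methylenes. The alkene is `C[C:3](C)=[CH2:1]`. C3 bears two methyl groups and no hydrogen, and C1 bears only hydrogens.

C9 and N2 both have to bond to the alkene, and there are two ways to pair them up. On the substituted carbon at carbon path, C9-C3 forms and N2-C1 forms. As drawn, that path is `O=C1CC[N+:4](=[CH2:9])[N-:2]1.C[C:3](C)=[CH2:1]>>C[C:3]1(C)[CH2:9][N:4]2CCC(=O)[N:2]2[CH2:1]1`. On the substituted carbon at nitrogen path, C9-C1 forms and N2-C3 forms. As drawn, that path is `O=C1CC[N+:4](=[CH2:9])[N-:2]1.C[C:3](C)=[CH2:1]>>C[C:3]1(C)[N:2]2C(=O)CC[N:4]2[CH2:9][CH2:1]1`. On each path the double bond C9-N4 drops to a single bond, and so does the double bond C3-C1. Each way, a new ring closes through C9, N4, N2 and both alkene carbons.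

The forecaster reasoned that the two methyl groups would push electron density onto C1, and that positive charge would be best carried at C3. It reasoned that C1 should pair with the electrophilic C9, and that the anionic N2 should close onto C3. The forecaster judged that C9 would bring its two hydrogens against the methyl groups on the rival path. The forecaster expected that the substituted carbon at nitrogen path would have the lower barrier. It guessed a size for the gap between the two barriers as well.

For the energies from here on, the setting, unless another is named: electronic energy, ωB97M-V/def2-TZVP//B3LYP-D3(BJ)/def2-SVP, the gas phase, with a barrier measured from the separated molecules. On the two barriers: the blind forecast that the substituted carbon at nitrogen path would have the lower barrier holds: the barrier in electronic energy above the separated molecules at ωB97M-V/def2-TZVP//B3LYP-D3(BJ)/def2-SVP in the gas phase on the substituted carbon at carbon path, 14.6 kcal/mol, is higher than that on the substituted carbon at nitrogen path, 8.8 kcal/mol. The blind forecast of 4.0 kcal/mol for the gap by which the substituted carbon at nitrogen path would lie below the other, both barriers taken in electronic energy above the separated molecules at ωB97M-V/def2-TZVP//B3LYP-D3(BJ)/def2-SVP in the gas phase, came out 1.8 kcal/mol too small, which counts as a hit. The barrier in electronic energy above the separated molecules at ωB97M-V/def2-TZVP//B3LYP-D3(BJ)/def2-SVP in the gas phase of the substituted carbon at carbon path lies 5.8 kcal/mol above that of the substituted carbon at nitrogen path. Setting the two paths side by side, the substituted carbon at nitrogen path is favoured over the substituted carbon at carbon path, of the paths computed.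

Next, the two transition states, with one convention fixed first: the charges are IAO charges and the bond orders are of Wiberg's kind, in the IAO basis, at B3LYP-D3(BJ)/def2-SVP. How far have the forming bonds come at each saddle point? The mean share of their change in bond order that the two forming bonds have made at the transition state of the substituted carbon at nitrogen path, 33%, and that at the transition state of the substituted carbon at carbon path, 37%, are about the same. In the calculation, the transition state is early in both paths. Do the two new bonds of a path keep pace with each other? The synchronicity at the transition state of the substituted carbon at carbon path, 0.89, is larger than that at the transition state of the substituted carbon at nitrogen path, 0.71. Taking the pair on one path bond by bond, at the transition state of the substituted carbon at nitrogen path, C9-C1 is further along than N2-C3.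

Now one atom that reacts on both paths, the ring nitrogen N2. The charge on N2 at the transition state of the substituted carbon at nitrogen path, -0.33 e, is more negative than that at the transition state of the substituted carbon at carbon path, -0.29 e.

Then the product end. In `C[C:3]1(C)[CH2:9][N:4]2CCC(=O)[N:2]2[CH2:1]1` the dimethyl carbon stands between two methylene carbons, and in `C[C:3]1(C)[CH2:1][CH2:9][N:4]2CCC(=O)[N:2]21` it is bonded to N2. For these two products, the reaction energy in electronic energy between the separate, relaxed molecules of the two sides at ωB97M-V/def2-TZVP//B3LYP-D3(BJ)/def2-SVP in the gas phase on the substituted carbon at nitrogen path, -46.5 kcal/mol, is lower than that on the substituted carbon at carbon path, -43.6 kcal/mol.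

A last comparison from the calculation, on the same two saddle points: the barrier in electronic energy above the separated molecules at B3LYP-D3(BJ)/def2-SVP in the gas phase on the substituted carbon at carbon path, 9.9 kcal/mol, is higher than that on the substituted carbon at nitrogen path, 3.1 kcal/mol.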